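`CS(=O)(=O)[C:3]([CH:2]=[CH2:9])=[CH2:7].C1COC([CH:1]=[O:4])O1`

The question is what exchanging the group on the aldehyde carbon C1, 2-chlorophenyl for 1,3-dioxolan-2-yl, does to the addition of an aldehyde to the diene `[CH2:9]=[CH:2][C:3](=[CH2:7])S(C)(=O)=O`.

As drawn, a methylsulfonyl group sits on C3 of the diene, between C7 and C2, and the aldehyde carbon C1 carries the group that varies. The 1,3-dioxolan-2-yl member is `CS(=O)(=O)[C:3]([CH:2]=[CH2:9])=[CH2:7].C1COC([CH:1]=[O:4])O1>>CS(=O)(=O)[C:3]1=[CH:2][CH2:9][O:4][C@H:1](C2OCCO2)[CH2:7]1`, and the 2-chlorophenyl member is `CS(=O)(=O)[C:3]([CH:2]=[CH2:9])=[CH2:7].Clc1ccccc1[CH:1]=[O:4]>>CS(=O)(=O)[C:3]1=[CH:2][CH2:9][O:4][C@@H:1](c2ccccc2Cl)[CH2:7]1`. Two bonds form, C7-C1 and C9-O4, so C1, C7, C3, C2, C9 and O4 end up in a six-membered ring. C3-C2 rises to a double bond, while C2-C9, C7-C3 and C1-O4 each drop to a single bond. The change stands on C1, an atom that gains a bond, and nothing else differs between the two reactions.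

The forecaster reasoned that the 1,3-dioxolan-2-yl group would pull electron density from the carbonyl and make C1 more electrophilic. The forecaster argued that this saturated group would offer no conjugation to give up as C1 turned pyramidal. The 2-chlorophenyl group should be conjugated with the carbonyl, and that stabilization would be partly lost on the way to the transition state. The chlorine should add some inductive pull, but the forecaster judged it too weak to outweigh that penalty. The forecaster expected the lower barrier for the 1,3-dioxolan-2-yl member, and it guessed a definite size for the gap.

For the energies, unless something else is named, barriers are counted from the separated molecules and given in electronic energy, in the gas phase, at ωB97M-V/def2-TZVP//B3LYP-D3(BJ)/def2-SVP. The blind forecast that the 1,3-dioxolan-2-yl member would have the lower barrier holds: the barrier in electronic energy above the separated molecules at ωB97M-V/def2-TZVP//B3LYP-D3(BJ)/def2-SVP in the gas phase for the 1,3-dioxolan-2-yl member, 17.4 kcal/mol, is lower than that for the 2-chlorophenyl member, 20.6 kcal/mol. On the size of the gap, the blind forecast of 2.5 kcal/mol for the gap by which the 1,3-dioxolan-2-yl member would lie below the other, both barriers taken in electronic energy above the separated molecules at ωB97M-V/def2-TZVP//B3LYP-D3(BJ)/def2-SVP in the gas phase, came out 0.7 kcal/mol too small, which counts as a hit. With the 1,3-dioxolan-2-yl group on C1, the barrier in electronic energy above the separated molecules at ωB97M-V/def2-TZVP//B3LYP-D3(BJ)/def2-SVP in the gas phase of the 1,3-dioxolan-2-yl member lies 3.2 kcal/mol below that of the 2-chlorophenyl member.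

Now each transition state, bond by bond. The varied group stands on C1. The bond to ask about next is C7-C1, the new bond at that atom. C7-C1 at the transition state of the 2-chlorophenyl member, 2.14 Å, is longer than that bond at the transition state of the 1,3-dioxolan-2-yl member, 2.06 Å. The bond orders are of Wiberg's kind, in the IAO basis, at B3LYP-D3(BJ)/def2-SVP. In bond order, the share of its change in bond order that C7-C1 has made at the transition state of the 2-chlorophenyl member, 42%, and that at the transition state of the 1,3-dioxolan-2-yl member, 45%, are about the same.

Then comes C9-O4, the new bond at the carbonyl oxygen. C9-O4 at the transition state of the 1,3-dioxolan-2-yl member, 2.05 Å, is longer than that bond at the transition state of the 2-chlorophenyl member, 1.89 Å, and the share of its change in bond order that C9-O4 has made at the transition state of the 1,3-dioxolan-2-yl member, 34%, is smaller than that at the transition state of the 2-chlorophenyl member, 46%. Within the 2-chlorophenyl member, C9-O4 and C7-C1 are about equally far along at the transition state of the 2-chlorophenyl member. Looking at each transition state as a whole, the transition state of the 1,3-dioxolan-2-yl member is early, and the transition state of the 2-chlorophenyl member is central.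

For the closed rings at the end of the step, the reaction energy in electronic energy between the separate, relaxed molecules of the two sides at ωB97M-V/def2-TZVP//B3LYP-D3(BJ)/def2-SVP in the gas phase for the 2-chlorophenyl member, -30.3 kcal/mol, is higher than that for the 1,3-dioxolan-2-yl member, -36.3 kcal/mol. The calculation also finds that the barrier in electronic energy above the separated molecules at B3LYP-D3(BJ)/def2-SVP in the gas phase for the 1,3-dioxolan-2-yl member, 8.3 kcal/mol, is lower than that for the 2-chlorophenyl member, 13.3 kcal/mol.

Does the C7-C1 distance at the transition state go along with the barrier here?

In this pair the lower barrier in electronic energy above the separated molecules at ωB97M-V/def2-TZVP//B3LYP-D3(BJ)/def2-SVP in the gas phase goes with the shorter C7-C1 distance at the transition state.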